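Which bonds have to be made and broken in `N#CC/[CH:5]=[CH:9]/[CH2:7][O:1][C:4]#[N:2]>>N#CC[C@@H:5]([CH:9]=[CH2:7])[N:2]=[C:4]=[O:1]`, and what is each molecule?

N2-C5 has to form and O1-C7 has to break. As drawn, from left to right, this step is a [3,3]-sigmatropic rearrangement of an allylic cyanate or thiocyanate to an isocyanate or isothiocyanate. The left-hand molecule is an open chain with a cyanate group: O1 links the methylene carbon C7 to C4, and C4 is triply bonded to N2. C7 is attached to C9, and C9 is double-bonded to C5, trans as drawn. C5 bears one hydrogen and a cyanomethyl group. The right-hand molecule is an open-chain isocyanate: C4-O1 rises to a double bond, and N2-C4 goes from a triple to a double bond. C9-C5 drops to a single bond and C7-C9 rises to a double bond, with C7 as a methylene end. On the product side C5 carries N2, one hydrogen, the cyanomethyl group and the vinyl group. C5 is a stereocentre there, drawn as one enantiomer.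

Reaction energies are differences between the reactant and the product, each at its lowest located minimum; electronic energies in the gas phase are used throughout; the geometries come from B3LYP-D3(BJ)/def2-SVP and stay the same at both levels. From B3LYP-D3(BJ)/def2-SVP to ωB97M-V/def2-TZVP this step's reaction energy goes from -30.4 kcal/mol to -26.6 kcal/mol, a shift of +3.8 kcal/mol. For this class (378 counted steps), the same change of level shifts the reaction energy by +5.6 kcal/mol in the median, by +2.3 kcal/mol to +8.8 kcal/mol in eight of ten; among those counted, this step lies inside that span. With a further step of this class in hand, its reaction energy at B3LYP-D3(BJ)/def2-SVP plus 5.6 kcal/mol stands for the one at ωB97M-V/def2-TZVP; 3.3 kcal/mol is the margin, as far as that span reaches from the median; what the margin covers is the shift's spread among the counted steps, not the error of either level. This step by the rule: -30.4 kcal/mol plus 5.6 kcal/mol comes to -24.8 kcal/mol; the value computed at ωB97M-V/def2-TZVP is -26.6 kcal/mol; the difference, 1.8 kcal/mol, is inside the margin.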